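How can one saddle point have several different barriers, and which of them is "the barrier"?

Begin with the ring of five atoms in which the bonds change, in the reaction `[CH2:2]=[N+:8]=[N-:3].Fc1ccc([C:1](c2ccccc2)=[S:6])cc1>>Fc1ccc([C@:1]2(c3ccccc3)[N:3]=[N:8][CH2:2][S:6]2)cc1`. C2 is the methylene carbon of the diazo compound and N3 is its terminal nitrogen, while C1 and S6 make up the thiocarbonyl group. Going round the ring, the atoms run C2, N8, N3, C1, S6 and back to C2. Two new bonds close it: C2-S6 forms and N3-C1 forms. In the drawing, C2-N8 drops to a single bond, and S6-C1 drops to a single bond.

As drawn, from left to right, this step is a 1,3-dipolar cycloaddition of a diazo compound to a thiocarbonyl group. The other way round in which these two partners could join is not computed here, so this calculation says nothing on which way round is preferred.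

How high is the climb to the saddle point? In which kind of energy is it counted, and from which zero?

Let us fix a convention: energies are given in electronic energy at ωB97M-V/def2-TZVP//B3LYP-D3(BJ)/def2-SVP in the gas phase, unless something else is named, and a barrier is counted from the separated molecules. On that footing the step has a barrier of 5.7 kcal/mol in electronic energy above the separated molecules at ωB97M-V/def2-TZVP//B3LYP-D3(BJ)/def2-SVP in the gas phase. Now walk along the kinds of energy, one at a time. Next comes a barrier of 7.2 kcal/mol in electronic energy with zero-point energy above the separated molecules at ωB97M-V/def2-TZVP//B3LYP-D3(BJ)/def2-SVP in the gas phase. After that stands a barrier of 6.5 kcal/mol in enthalpy above the separated molecules at ωB97M-V/def2-TZVP//B3LYP-D3(BJ)/def2-SVP in the gas phase.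

The next quantity is the one that enters a rate expression: the gap between the saddle point and its starting state at a given temperature and pressure, with thermal and entropy terms included.

The first such value is a barrier of 18.9 kcal/mol in free energy (harmonic, 1 atm) above the separated molecules at ωB97M-V/def2-TZVP//B3LYP-D3(BJ)/def2-SVP in the gas phase. With the low modes handled apart, the step shows a barrier of 19.4 kcal/mol in free energy (low modes after Grimme, 1 atm) above the separated molecules at ωB97M-V/def2-TZVP//B3LYP-D3(BJ)/def2-SVP in the gas phase. The standard state is the last thing to vary here. The harmonic treatment then yields a barrier of 17.0 kcal/mol in free energy (harmonic, 1 M) above the separated molecules at ωB97M-V/def2-TZVP//B3LYP-D3(BJ)/def2-SVP in the gas phase. The other treatment of the low modes yields a barrier of 17.5 kcal/mol in free energy (low modes after Grimme, 1 M) above the separated molecules at ωB97M-V/def2-TZVP//B3LYP-D3(BJ)/def2-SVP in the gas phase.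

Every count up to here began at the separated molecules. The two partners also form a complex, and that minimum is a starting point of its own. From it, the step has a barrier of 10.9 kcal/mol in electronic energy above the complex of the two partners at ωB97M-V/def2-TZVP//B3LYP-D3(BJ)/def2-SVP in the gas phase. Its free-energy counterpart is a barrier of 13.9 kcal/mol in free energy (harmonic, 1 M) above the complex of the two partners at ωB97M-V/def2-TZVP//B3LYP-D3(BJ)/def2-SVP in the gas phase.

How far apart do the two zeros lie? Here, counted from the complex of the two partners the barrier in electronic energy at B3LYP-D3(BJ)/def2-SVP in the gas phase is 7.3 kcal/mol higher than counted from the separated molecules. One caution: in a basis of this size each partner borrows the other's basis functions once the two are close, which lowers the complex and the transition state by a few kcal/mol against the separated molecules (basis-set superposition).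

And where does the step lead? It ends at the closed ring of `Fc1ccc([C@]2(c3ccccc3)N=NCS2)cc1`.

The step shows a -15.2 kcal/mol reaction energy in electronic energy between the minima at the two ends of the path at B3LYP-D3(BJ)/def2-SVP in the gas phase. The step has a -25.0 kcal/mol reaction energy in electronic energy between the minima at the two ends of the path at ωB97M-V/def2-TZVP//B3LYP-D3(BJ)/def2-SVP in the gas phase.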